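`C[C@@]1(CO)C[C@H:2]2[CH:3]=[N:7][C@@H:1]1[N:5]=[N:4]2`

The bicyclic reactant has two bridgehead carbons, C1 and C2. C1 is bonded to N5 of the azo bridge, to N7 of the imine bridge and to a quaternary carbon that bears a methyl group and a hydroxymethyl group. C2 is bonded to N4 of the azo bridge, to C3 of the imine bridge and to a methylene carbon that leads back to the quaternary carbon. As drawn, the step is `C[C@@]1(CO)C[C@H:2]2[CH:3]=[N:7][C@@H:1]1[N:5]=[N:4]2>>C[C@@]1(CO)C[CH:2]=[CH:3][N:7]=[CH:1]1.[N:4]#[N:5]`. The step drawn here, read from left to right, is a retro-Diels-Alder loss of dinitrogen from the bicyclic adduct of an azine and an alkene. C2-N4 and N5-C1 break, and N4 and N5 leave as dinitrogen. In the ring that remains, C2-C3 and C1-N7 rise to double bonds, and N7-C3 drops to a single bond.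

The forecaster reasoned that the change of the nitrogen-nitrogen double bond into the triple bond of a free diatomic would supply a large driving force. It reasoned that the conjugated fragment forming in the ring would add to that driving force. The quaternary carbon was thought to interrupt conjugation in the product ring. The forecaster concluded that the step should still be strongly downhill in electronic energy. The forecaster reasoned that the unsaturated second bridge should lower the barrier relative to a saturated analog. It thought that the forming diene system would give stabilization along the path. The forecaster assumed that the methyl and hydroxymethyl groups would be electronically remote.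

The first question is the height of the barrier. The level is ωB97M-V/def2-TZVP//B3LYP-D3(BJ)/def2-SVP in the gas phase and the energies are given in electronic energy, unless something else is named; a barrier is counted from the reactant at its lowest located minimum. The calculation finds a barrier in electronic energy above the reactant at its lowest located minimum at ωB97M-V/def2-TZVP//B3LYP-D3(BJ)/def2-SVP in the gas phase that comes to 12.9 kcal/mol. The blind forecast of 30.0 kcal/mol for the barrier in electronic energy above the reactant at its lowest located minimum at ωB97M-V/def2-TZVP//B3LYP-D3(BJ)/def2-SVP in the gas phase lies 17.1 kcal/mol over the calculated value.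

The path also has a starting point of its own, the minimum at its reactant end. Here the step has a barrier in electronic energy above the minimum at the reactant end of the path at ωB97M-V/def2-TZVP//B3LYP-D3(BJ)/def2-SVP in the gas phase that comes to 11.2 kcal/mol.

The same geometries can be taken to other levels of theory. The barrier in electronic energy above the reactant at its lowest located minimum in the gas phase, always with the saddle point and the minima on both sides as optimised at B3LYP-D3(BJ)/def2-SVP, comes to 11.0 kcal/mol at B3LYP-D3(BJ)/def2-SVP, 8.4 kcal/mol at B3LYP-D3(BJ)/def2-TZVP, 15.6 kcal/mol at ωB97X-D/def2-SVP and 12.9 kcal/mol at ωB97M-V/def2-TZVP. Each of these can be set beside the level on which the geometries were optimised. Going from B3LYP-D3(BJ)/def2-SVP to B3LYP-D3(BJ)/def2-TZVP//B3LYP-D3(BJ)/def2-SVP, in electronic energy in the gas phase, lowers the barrier, counted from the reactant at its lowest located minimum, by 2.6 kcal/mol. On the other side, going from B3LYP-D3(BJ)/def2-SVP to ωB97X-D/def2-SVP//B3LYP-D3(BJ)/def2-SVP, in electronic energy in the gas phase, raises the barrier, counted from the reactant at its lowest located minimum, by 4.6 kcal/mol.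

What remains is where the step leads. Its energy balance comes to a reaction energy of -35.0 kcal/mol in electronic energy between the minima at the two ends of the path at ωB97M-V/def2-TZVP//B3LYP-D3(BJ)/def2-SVP in the gas phase. Beside it stands a reaction energy of -32.7 kcal/mol in electronic energy between the minima at the two ends of the path at B3LYP-D3(BJ)/def2-SVP in the gas phase. The balance also appears as a reaction energy of -32.6 kcal/mol in electronic energy between the separate, relaxed molecules of the two sides at ωB97M-V/def2-TZVP//B3LYP-D3(BJ)/def2-SVP in the gas phase. The blind forecast of -42.0 kcal/mol for the reaction energy in electronic energy between the separate, relaxed molecules of the two sides at ωB97M-V/def2-TZVP//B3LYP-D3(BJ)/def2-SVP in the gas phase lies 9.4 kcal/mol under the calculated value.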